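`CCC[C:1](=[O:2])[CH2:5][Si:8](C)(C)C`

A propyl chain and a carbonyl oxygen, O2, sit on C1 of the ketone `CCC[C:1](=[O:2])[CH2:5][Si:8](C)(C)C`, and C1 also bears the methylene carbon C5, which carries a trimethylsilyl group through its silicon, Si8. On the other side stands the silyl enol ether `CCC[C:1]([O:2][Si:8](C)(C)C)=[CH2:5]`. As drawn, from left to right, this step is a 1,3-shift of a silyl group from carbon to oxygen. Each side is one neutral molecule, built from the same atoms. On the ketone side, Si8, C5, C1 and O2 lie in one chain, in that order, with Si8 and O2 at its two ends. Si8 passes from C5 to O2. Si8-O2 is the new bond on the product side, and Si8-C5 is gone. C1-O2 drops to a single bond, and C5-C1 rises to a double bond. In the product O2 stands between C1 and Si8, with the trimethylsilyl group on the oxygen. C5 ends as a methylene end, bonded to two hydrogens and to C1. The three neighbours of C1 on the product side are the propyl chain, O2 and C5, and C1 bears no hydrogen in either molecule. Each reaction energy is taken between the reactant and the product, each at its lowest located minimum; the energies are electronic, in the gas phase; the two levels differ in how the energy is computed, not in the structures: the geometries are those of B3LYP-D3(BJ)/def2-SVP. The reaction energy of this step is -11.5 kcal/mol at M06-2X/def2-TZVP, -9.0 kcal/mol at ωB97M-V/def2-TZVP: the reaction energy shifts by +2.5 kcal/mol. Within the class, over 203 counted steps, the median shift is +2.9 kcal/mol and eight of ten fall between +2.5 kcal/mol and +3.4 kcal/mol; this step is among those counted and lies at the lower end of that span. For a further step of this class, the class's rule gives that step's reaction energy at ωB97M-V/def2-TZVP as the one at M06-2X/def2-TZVP plus 2.9 kcal/mol, usually to within 0.5 kcal/mol, as far as that span reaches from the median; that margin is on the change of level alone. For this step the rule yields -11.5 kcal/mol plus 2.9 kcal/mol, that is -8.6 kcal/mol; the value computed at ωB97M-V/def2-TZVP is -9.0 kcal/mol; the two values lie 0.4 kcal/mol apart, inside the margin.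

How often such an estimate holds was counted on some computed cases of the class; for further cases it may hold less often.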